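`C[C:10]([CH-:1][N+:8](c1ccncc1)=[CH2:4])=[C:5](C)[CH3:7]>>C/[C:10](=[CH:1]/[N:8](c1ccncc1)[CH3:4])[C:5](C)=[CH2:7]`

`COC(=O)C[N+:8](=[CH2:4])[CH-:1][C:10](C)=[C:5](C)[CH3:7]>>COC(=O)C[N:8]([CH3:4])/[CH:1]=[C:10](/C)[C:5](C)=[CH2:7]`

Taken from left to right as drawn, each of the two reactions is a [1,6] shift of hydrogen from a methyl group, cis to the dipole on the far carbon of the vinyl group, to the methylene end of a vinyl azomethine ylide, giving an N-methyl-1-aminodiene.

The single change between the two structures is the group on N8: a 4-pyridyl ring in the 4-pyridyl member, a (methoxycarbonyl)methyl group in the (methoxycarbonyl)methyl member. On the left-hand side of each reaction stands the ylide: N8 carries the formal positive charge and a double bond to the methylene carbon C4, C1 carries the formal negative charge, C10 and C5 are joined by a double bond, and H7 sits on the methyl carbon C7. On the right-hand side stands the neutral aminodiene, in which C4 is a methyl carbon on N8. In both members H7-C4 is the new bond and H7-C7 is lost. N8-C4 drops to a single bond. C5-C10 drops to a single bond. C10-C1 rises to a double bond. C7-C5 rises to a double bond. On each side the changed group is bonded directly to N8, an atom with a bond that changes. In the 4-pyridyl member a ring carbon makes that link, with the ring nitrogen opposite it; in the (methoxycarbonyl)methyl member a methylene carbon makes it, with the ester group one atom further off. C4 and C1 are bonded to N8 and stand one atom from the group; C7 and H7 are further off.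

Lower means further towards the negative; at 1.0 kcal/mol or less apart, two reaction energies are too close to call; at neither level is a structure relaxed again: reactants and products stand as optimised at B3LYP-D3(BJ)/def2-SVP; both reaction energies are defined alike: the difference between the reactant and the product, each at its lowest located minimum, with the left-hand side subtracted; what is compared throughout is the electronic reaction energy in the gas phase. For the reaction energy at B3LYP/def2-SVP the calculation returns -30.6 kcal/mol for the 4-pyridyl member and -23.9 kcal/mol for the (methoxycarbonyl)methyl member; the two differ by 6.7 kcal/mol, with the 4-pyridyl member the lower. The 4-pyridyl member's reaction energy at B3LYP-D3(BJ)/def2-SVP amounts to -30.9 kcal/mol, the (methoxycarbonyl)methyl member's to -25.2 kcal/mol; the difference comes to 5.7 kcal/mol, and the lower value belongs to the 4-pyridyl member. Run the (methoxycarbonyl)methyl member's reaction forwards and the 4-pyridyl member's backwards, on paper: the energy of that exchange is the (methoxycarbonyl)methyl member's reaction energy less the 4-pyridyl member's. The shifts from B3LYP/def2-SVP to B3LYP-D3(BJ)/def2-SVP are -0.3 kcal/mol (the 4-pyridyl member) and -1.3 kcal/mol (the (methoxycarbonyl)methyl member); the difference was +6.7 kcal/mol and becomes +5.7 kcal/mol: a change of 1.0 kcal/mol. In this class, where 58 pairs of 63 reactions are counted, 0.4 kcal/mol is the median size of a difference's change, 1.0 kcal/mol that of a reaction energy's shift; in eight pairs out of ten the change is 1.0 kcal/mol or less; a lower member can be named at B3LYP/def2-SVP in 50 pairs: at B3LYP-D3(BJ)/def2-SVP the same member is lower in 49, the other in none, and the call is too close in 1; the pairs counted for the class include this pair. Looking ahead to the next pair of this class, estimate the difference at B3LYP-D3(BJ)/def2-SVP by the one at B3LYP/def2-SVP; eight times out of ten the two lie within 1.0 kcal/mol; of the 50 ranked pairs the ranking survives in 49; one reaction energy alone shifts by 1.0 kcal/mol in the median, at least double the 0.4 kcal/mol of a difference; the accuracy of either level is not what these counts test. In this pair the difference changes by 1.0 kcal/mol, within the rule's 1.0 kcal/mol; and the 4-pyridyl member keeps the lower reaction energy from B3LYP/def2-SVP to B3LYP-D3(BJ)/def2-SVP.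

How often such an estimate holds was counted on some computed cases of the class; for further cases it may hold less often.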